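`Cc1ccc([C:7]2=[CH:4][CH2:5]C[CH2:9]2)cc1`

How much does the barrier of this step depend on the level of theory?

Let us start from the drawing and leave the energies for later. The reactant holds a five-membered ring. Going round it we meet C7, C4, C5, a methylene carbon without a label, and C9. C7 carries a benzene ring with a methyl group at the position opposite the point of attachment, and C7 is double-bonded to C4. H5 is bonded to C5 and H9 to C9, and both of these ring carbons are bonded to the unlabelled methylene carbon, whose own bonds stay as drawn.

Written out with labels, the reaction is `Cc1ccc([C:7]2=[CH:4][CH2:5]C[CH2:9]2)cc1>>Cc1ccc([C:7]2=[CH:9]C[CH:5]=[CH:4]2)cc1.[H][H]`. As drawn, from left to right, this step is a loss of dihydrogen from a five-membered ring (a 1,4-elimination across the ring).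

Now read the bonds off the two sides. H5-C5 breaks, C9-H9 breaks, and the new bond H5-H9 forms. Within the ring, C5-C4 rises to a double bond, C7-C9 rises to a double bond, and C4-C7 drops to a single bond.

The saddle point and the minima on both sides were optimised at B3LYP-D3(BJ)/def2-SVP, in gas phase, and every other level we meet here is a single point on those structures. That leaves three questions open. What does each other level do to the barrier? How high is the barrier at each level? What energy lies between the two sides of the drawn reaction?

Energies are given in electronic energy at B3LYP-D3(BJ)/def2-SVP in the gas phase, unless something else is named, and a barrier is counted from the reactant at its lowest located minimum.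

Take the shifts ahead of the barriers themselves, one level at a time. Begin with a change of basis set alone: going from B3LYP-D3(BJ)/def2-SVP to B3LYP-D3(BJ)/6-31G(d)//B3LYP-D3(BJ)/def2-SVP, in electronic energy in the gas phase, raises the barrier, counted from the reactant at its lowest located minimum, by 2.7 kcal/mol. The next level differs in both functional and basis set: going from B3LYP-D3(BJ)/def2-SVP to M06-2X/6-311+G(d,p)//B3LYP-D3(BJ)/def2-SVP, in electronic energy in the gas phase, raises the barrier, counted from the reactant at its lowest located minimum, by 4.8 kcal/mol. Now comes a third functional, on the basis set of the optimisation: going from B3LYP-D3(BJ)/def2-SVP to ωB97X-D/def2-SVP//B3LYP-D3(BJ)/def2-SVP, in electronic energy in the gas phase, raises the barrier, counted from the reactant at its lowest located minimum, by 5.5 kcal/mol. The remaining level pairs that third functional with another basis set: going from B3LYP-D3(BJ)/def2-SVP to ωB97X-D/def2-TZVP//B3LYP-D3(BJ)/def2-SVP, in electronic energy in the gas phase, raises the barrier, counted from the reactant at its lowest located minimum, by 5.2 kcal/mol.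

And the barriers themselves, taken in the same order of levels? With the saddle point and the minima on both sides kept as optimised at B3LYP-D3(BJ)/def2-SVP, the barrier in electronic energy above the reactant at its lowest located minimum in the gas phase comes to 61.1 kcal/mol at B3LYP-D3(BJ)/def2-SVP, 63.8 kcal/mol at B3LYP-D3(BJ)/6-31G(d), 65.8 kcal/mol at M06-2X/6-311+G(d,p), 66.6 kcal/mol at ωB97X-D/def2-SVP and 66.3 kcal/mol at ωB97X-D/def2-TZVP.

That leaves the two sides of the drawn reaction, the ring compound on the left and the diene with dihydrogen on the right. The calculation arrives at a 33.3 kcal/mol reaction energy in electronic energy between the separate, relaxed molecules of the two sides at B3LYP-D3(BJ)/def2-SVP in the gas phase. Next in the same order stands a 34.0 kcal/mol reaction energy in electronic energy between the separate, relaxed molecules of the two sides at B3LYP-D3(BJ)/6-31G(d)//B3LYP-D3(BJ)/def2-SVP in the gas phase. Then comes a 33.1 kcal/mol reaction energy in electronic energy between the separate, relaxed molecules of the two sides at M06-2X/6-311+G(d,p)//B3LYP-D3(BJ)/def2-SVP in the gas phase. The fourth entry is a 37.0 kcal/mol reaction energy in electronic energy between the separate, relaxed molecules of the two sides at ωB97X-D/def2-SVP//B3LYP-D3(BJ)/def2-SVP in the gas phase. Last stands a 34.4 kcal/mol reaction energy in electronic energy between the separate, relaxed molecules of the two sides at ωB97X-D/def2-TZVP//B3LYP-D3(BJ)/def2-SVP in the gas phase.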